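`[C-:1]#[O+:6].C[N:8](N)[C:2]#N`

When carbon monoxide meets a molecule with a cyano group on nitrogen, what has to happen, and how high is the barrier? Two bonds have to be made, C1-C2 and N8-C1, and one has to be broken, N8-C2, in this reaction: `[C-:1]#[O+:6].C[N:8](N)[C:2]#N>>C[N:8](N)[C:1](=[O:6])[C:2]#N`. The bonds that change in this step: a carbon-carbon bond forms, a carbon-nitrogen bond forms, a carbon-nitrogen bond breaks and a carbon-oxygen triple bond becomes a double bond; the members of its class, steps that start from two molecules, drawn from a public data set and recomputed here, share this pattern. The sorting looks at the changing bonds and at which of them share an atom, at nothing beyond in the molecules; the members hold up to 10 non-hydrogen atoms.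

Let us look at the two molecules in turn. Carbon monoxide brings C1, which carries the formal negative charge and is joined by a triple bond to O6, which carries the formal positive charge. C1 bears nothing else. The other molecule has N8 at its centre, with three single bonds: one to a methyl group, one to an amino group and one to C2. C2 is the carbon of the cyano group, so its two neighbours as drawn are N8 and the cyano nitrogen, to which it is triple-bonded. At the transition state, C1, C2 and N8 form a three-membered ring, and O6 lies outside it. New in the product is a carbonyl carbon: C1 now bears O6 by a double bond, with single bonds to N8 and to C2. The methyl and amino groups on N8 now stand beside that carbonyl carbon, and the cyano group is attached to it.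

Gas phase, electronic energies, barriers from the separated molecules; the geometries come from B3LYP-D3(BJ)/def2-SVP. The barrier of this step: 58.5 kcal/mol at B3LYP/def2-SVP; 55.2 kcal/mol at B3LYP-D3(BJ)/def2-SVP; the move, -3.3 kcal/mol. Eight of ten of the 68 steps of its class computed alike show a move between -4.0 kcal/mol and -2.9 kcal/mol, with a median of -3.4 kcal/mol: this step lies inside that span. An estimate for a next step of the class computed alike: its barrier at B3LYP/def2-SVP and the class's median on top, 0.6 kcal/mol either way, for the barrier at B3LYP-D3(BJ)/def2-SVP; eight of ten or more of the counted steps bear that out. Left as it stands, this step's 58.5 kcal/mol at B3LYP/def2-SVP lies 3.3 kcal/mol from its barrier at B3LYP-D3(BJ)/def2-SVP; the sum with the median, 55.1 kcal/mol, is 0.1 kcal/mol off, within the allowance. This step is itself among the 68 steps counted.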